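A: The reaction as drawn is `Clc1cccc(-[c:11]2[cH:13][cH:1][c:8]([O:12][CH2:5][CH:4]=[CH2:3])[cH:2][cH:6]2)c1>>Clc1cccc([C:11]2=[CH:13][C@H:1]([CH2:3][CH:4]=[CH2:5])[C:8](=[O:12])[CH:2]=[CH:6]2)c1`. On the left, C8 of a benzene ring carries the ether oxygen O12, and O12 carries the allyl group through its methylene carbon C5. C4 and C3 complete that group, with C3 as the terminal methylene of the double bond.

B: What sits next to C8?

A: C1 and C2, each bearing a hydrogen. Across the ring from C8 stands C11, which carries the chlorophenyl group; C13 and C6 link it to C1 and C2.

B: And on the right?

A: The ring is still six-membered, but it is now a ketone: C8 carries O12 as a carbonyl oxygen. C1 is a saturated carbon with one hydrogen and the allyl group, which is joined through C3, with C5 as the new terminal methylene.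

B: So the allyl group has swapped ends. Which bonds change around that swap?

A: C1-C3 forms and O12-C5 breaks. C8-O12 rises to a double bond and C5-C4 rises to a double bond, while C4-C3 drops to a single bond and C1-C8 drops to a single bond.

B: What about the rest of the ring?

A: C1-C13 drops to a single bond, C13-C11 rises to a double bond and C6-C2 rises to a double bond. The chlorophenyl ring stands unchanged on C11.

B: What shape has the saddle point?

A: The calculation has C1, C8, O12, C5, C4 and C3 in a six-membered ring at the transition state, a chair, and C1-C13, C13-C11 and C6-C2 lie outside it.

B: How high is the barrier of this step?

A: No structure was relaxed in a solvent: each number there rests on single points at the gas-phase geometries and is set against the gas phase; energies are electronic, at B3LYP-D3(BJ)/def2-SVP, the barrier counted from the minimum at the reactant end of the path; 0.5 kcal/mol or less counts as about the same. The calculation gives this step a barrier of 34.1 kcal/mol in the gas phase.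

B: Acetonitrile lowers the barrier by 1.9 kcal/mol in the conductor-like model and lowers it by 1.4 kcal/mol in SMD.

A: Toluene lowers the barrier by 1.0 kcal/mol in the conductor-like model and lowers it by 0.6 kcal/mol in SMD.

B: In the conductor-like model the barrier comes out 0.9 kcal/mol lower in acetonitrile than in toluene.

A: By charge is meant the IAO charge.

B: The labelled atoms as drawn are the carbons of the ring that bears O12 (C1, C2, C6, C8, C11 and C13), O12 itself and the allyl carbons C5, C4 and C3, and the bonds that change at them are C1-C3, O12-C5, C8-O12, C5-C4, C1-C8, C4-C3, C1-C13, C13-C11 and C6-C2.

A: The labelled atoms bear 0.18 e more charge, whatever its sign, at the transition state than at the reactant end of the path.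

B: Take 100 steps computed alike whose labelled atoms bear over 0.10 e more charge, signs aside, at the transition state: acetonitrile in the conductor-like model lowers the barrier in 64 of them, leaves it about the same in 20 and raises it in 16; this step is among the 64 with the lower barrier; in SMD acetonitrile lowers this step's barrier.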